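`[H]/N=[C:8]1\[NH:2][C:7]1(/N=N/[H])[CH3:9]`

I list the bonds. C9-C8 forms. C9-C7 breaks. C8-N2 breaks. That is the whole skeleton change between `[H]/N=[C:8]1\[NH:2][C:7]1(/N=N/[H])[CH3:9]` and `[H]/N=N/[C:7]([C:8](=N)[CH3:9])=[N:2]\[H]`.

I read the reactant. C7, C8 and N2 make a three-membered ring. C7 carries the methyl carbon C9 and a diazenyl group. C8 carries an exocyclic imine nitrogen. N2 carries one hydrogen.

I read the product. The ring is gone. The methyl group sits on C8, which keeps its imine nitrogen. C7 keeps the diazenyl group. C7-N2 rises to a double bond. C7 and C8 remain bonded to each other, so the methyl group changes place between two neighbouring carbons.

The reacting atoms are C9, C8, N2 and C7. They form a ring of four atoms at the transition state.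

What do I want to know? How long are the three changing bonds at the saddle point? Which of them has changed by the greatest share? How does the methyl carbon sit between its two carbons?

Distances come before anything else. The calculation gives 2.19 Å for C9-C8 and 1.88 Å for C9-C7 and 2.39 Å for C8-N2 at the transition state.

Now I need bond orders, and I fix their meaning: bond orders are Wiberg bond orders in the IAO basis and charges are IAO charges, at B3LYP-D3(BJ)/def2-SVP on the data set's geometries.

I take the ring bond. The calculation puts C8-N2 with a bond order of 0.16 at the transition state, and C8-N2 stands at 88% of its change in bond order.

I take the methyl carbon's old bond. The calculation gives C9-C7 with a bond order of 0.48, and C9-C7 stands at 52% of its change in bond order.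

I take its new bond. The calculation gives C9-C8 with a bond order of 0.28, and C9-C8 stands at 27% of its change in bond order.

I set the ring bond beside the old methyl bond: at the transition state, C8-N2 is further along than C9-C7. I set the two methyl bonds side by side: at the transition state, C9-C7 is further along than C9-C8.

What of the bond that gains double-bond character? The calculation gives C7-N2 with a bond order of 1.53 at the transition state.

Where does the charge sit once the ring bond is this open? The calculation finds N2 with a charge of -0.66 e and C8 with a charge of 0.30 e.

Does the saddle point look like either side? On average, the three forming and breaking bonds have made 56% of their change in bond order on average, and the saddle point is central.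

Now energies. The convention: what follows is electronic energy at B3LYP-D3/TZVP in the gas phase wherever nothing else is named, with each barrier counted from the reactant as the data set optimised it on its own. The RGD1 data set reports no path followed from this saddle point at a DFT level; it assigned the saddle point to this reaction with a trained classifier; the energies, at B3LYP-D3/TZVP, are the set's own, and the bond orders and charges are ours, at B3LYP-D3(BJ)/def2-SVP on the set's geometries.

How high is the climb? The calculation gives a 62.2 kcal/mol barrier in electronic energy at B3LYP-D3/TZVP in the gas phase (above the reactant as the data set optimised it on its own).

How do the two sides compare? The calculation gives a -18.4 kcal/mol reaction energy in electronic energy at B3LYP-D3/TZVP in the gas phase (between the molecules of the two sides, each as the data set optimised it on its own).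

And the way back? The calculation gives a reverse barrier of 80.6 kcal/mol in electronic energy at B3LYP-D3/TZVP in the gas phase (above the product as the data set optimised it on its own).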